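In case A, `CCCNc1nc[c:5](-[c:1]2ccc[n:4][c:3]2-[c:2]2[cH:6]ccc[c:8]2Cl)s1`, a central pyridine ring carries a thiazole ring at C1 and a chlorophenyl ring at the neighbouring C3, the latter through the single bond C3-C2; the thiazole bears a propylamino group on the carbon between its sulfur and its nitrogen. In case B, `N#[C:15][c:16]1c(N)n(-c2ccc3ccccc3n2)[n:10][c:11]1-[c:17]1[cH:9]cc(Cl)c[c:12]1[Cl:13]`, a pyrazole ring meets a dichlorophenyl ring through the single bond C11-C17, and it carries an amino group on the carbon next to C16 and a quinoline ring on the nitrogen next to N10. Each shows a turn about the bond between two aromatic rings, through the plane. At the moving part the two drawings share one plan: each axis leaves a chlorinated benzene ring and ends on a nitrogen heterocycle, a pyridine in case A and a pyrazole in case B. OrbMol v2, a neural network potential, gave the numbers. Around C3-C2 of case A, C8 bears a chlorine, C6 bears a hydrogen, C1 bears an aryl ring and N4 is bare. Of the four atoms beside the axis of case B, N10 is bare, C16 bears a cyano group, C9 bears a hydrogen and C12 bears a chlorine. In the drawings, the group at C1 is an entire thiazole ring with its own propylamino chain, whereas the group at C16 is a straight unit of carbon C15 and its nitrogen. Which turn asks the higher price, the one that carries a ring through the plane or the one that carries a cyano group?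

Case A comes first. In the flat form of case A C1 lines up with C6, and N4 with C8. The angle between the two ring planes of case A goes from about 75° at the outset to 2° at the top and to about 75° at the finish. Where C1 of case A passes C6, C5···H6 closes to 2.16 Å at the top. A turn about C5-C1 of case A comes with the motion. That bond is the link between the thiazole and the pyridine, the same link that places the thiazole beside the axis.

Case B takes its own route through the plane. Going through the plane brings C16 of case B past C9 and N10 past C12. At the outset the angle between the two ring planes of case B is about 45°, at the top 0°, at the finish about 45°. The dihedral angle C16-C11-C17-C12 of case B measures 180° at the top. Where C16 of case B passes C9, C15···H9 closes to 2.27 Å at the top. Where N10 of case B passes C12, the nearest approach is N10···Cl13 at 2.89 Å. C11-C17 of case B is 1.47 Å at the outset, 1.48 Å at the top and 1.47 Å at the finish. The angle C11-C17-C9 of case B stays at 118° throughout.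

The energies follow from these paths. Gas-phase electronic energy is meant, and barriers count from the starting form. The turn of case A passes through a saddle point 14.4 kcal/mol above the start for case A, and the turn of case B passes through a saddle point 2.2 kcal/mol above the start for case B. Each barrier comes from one starting conformer only. Counted from the start, the final form of case A is 1.7 kcal/mol higher. 0.1 kcal/mol parts the two ends of case B, which count as level. Case B passes over a barrier 12.2 kcal/mol lower than that of case A. The propylamino chain, the quinoline ring and the amino group all lie outside the moving part. The molecules differ far from the axis too, and the barriers include those differences. Each value belongs to the path traced here for its own molecule. One saddle point was located for each molecule, and no further one was sought. Every figure above comes from the same calculation. The potential imitates ωB97M-V/def2-TZVPD.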